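Question: how does the barrier of the ring expansion of `[NH2:9][C:1]#[C:6][C:2]1(N)C[CH2:8]1` to `NC1=C([C-]=[NH2+])CC1` move when the level of theory is changed while the geometries are kept?

At the saddle point the reacting atoms C2, C6 and C8 form a ring of three atoms. The labelled reaction is `N[C:2]1([C:6]#[C:1][NH2:9])C[CH2:8]1>>N[C:2]1=[C:6]([C-:1]=[NH2+:9])[CH2:8]C1`. In the reactant, C2 is a member of a cyclopropane ring and carries an amino group and the alkyne carbon C6. The methylene carbon C8 is bonded to C2 within that ring. In the product, C8 sits on C6. The C2-C8 bond breaks and the C8-C6 bond forms, so the methylene group migrates from one carbon to its neighbour and the ring of the drawn product has four members. As drawn, C2-C6 rises to a double bond, C1-C6 drops from a triple to a single bond, and C1-N9 rises to a double bond. The product carries a formal negative charge on C1 and a formal positive charge on N9.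

The saddle point and the two minima were optimised at B3LYP-D3(BJ)/def2-SVP in the gas phase; each other level is a single point on those structures. A convention is needed for the energies: what follows is electronic energy at B3LYP-D3(BJ)/def2-SVP in the gas phase wherever nothing else is named, with each barrier counted from the minimum at the reactant end of the path.

What does the dispersion term do to the barrier? What does each change of level do, and which way?

On the dispersion term, at B3LYP-D3(BJ)/def2-SVP, in electronic energy, the D3(BJ) dispersion term moves the barrier, counted from the minimum at the reactant end of the path, by 0.4 kcal/mol, which counts as about the same. Next comes a change of level: going from B3LYP-D3(BJ)/def2-SVP to M06-2X/def2-TZVP//B3LYP-D3(BJ)/def2-SVP, in electronic energy in the gas phase, raises the barrier, counted from the minimum at the reactant end of the path, by 8.0 kcal/mol. For the remaining level, going from B3LYP-D3(BJ)/def2-SVP to ωB97M-V/def2-TZVP//B3LYP-D3(BJ)/def2-SVP, in electronic energy in the gas phase, raises the barrier, counted from the minimum at the reactant end of the path, by 5.1 kcal/mol.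

How high, then, is the barrier at each level? For the migration of C8 the calculation finds that, with the saddle point and the minima on both sides kept as optimised at B3LYP-D3(BJ)/def2-SVP, the barrier in electronic energy above the minimum at the reactant end of the path in the gas phase comes to 40.5 kcal/mol at B3LYP-D3(BJ)/def2-SVP, 40.9 kcal/mol at B3LYP/def2-SVP, 48.5 kcal/mol at M06-2X/def2-TZVP and 45.6 kcal/mol at ωB97M-V/def2-TZVP.

How do the two ends of the path compare in energy? The geometry's own level yields a reaction energy of -3.0 kcal/mol in electronic energy between the minima at the two ends of the path at B3LYP-D3(BJ)/def2-SVP in the gas phase. With the dispersion term left out the result is a reaction energy of -2.2 kcal/mol in electronic energy between the minima at the two ends of the path at B3LYP/def2-SVP//B3LYP-D3(BJ)/def2-SVP in the gas phase. The next single point returns a reaction energy of 5.0 kcal/mol in electronic energy between the minima at the two ends of the path at M06-2X/def2-TZVP//B3LYP-D3(BJ)/def2-SVP in the gas phase. The closing single point has a reaction energy of -0.6 kcal/mol in electronic energy between the minima at the two ends of the path at ωB97M-V/def2-TZVP//B3LYP-D3(BJ)/def2-SVP in the gas phase.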